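`CC(C)/[CH:1]=[S+:6]/[O-:5].CCCC[C:9]#[CH:4]`

Let us write up the two bonds we have to make, C1-C4 and O5-C9, on the reaction as drawn: `CC(C)/[CH:1]=[S+:6]/[O-:5].CCCC[C:9]#[CH:4]>>CCCC[C:9]1=[CH:4][C@@H:1](C(C)C)[S:6][O:5]1`. As drawn, from left to right, this step is a 1,3-dipolar cycloaddition of a sulfine (a thiocarbonyl oxide) to an alkyne. Nothing in the drawing has to break outright, and that is worth saying aloud at the board.

Take the partners one at a time. In the sulfine, `CC(C)/[CH:1]=[S+:6]/[O-:5]`, C1 carries the isopropyl group and one hydrogen and is drawn doubly bonded to S6, which bears the formal positive charge, while O5 sits on S6 and bears the formal negative charge. In the alkyne, `CCCC[C:9]#[CH:4]`, C4 is the terminal carbon with its hydrogen, and C9 carries the butyl chain. The product, `CCCC[C:9]1=[CH:4][C@@H:1](C(C)C)[S:6][O:5]1`, holds a ring of five atoms: S6 is bonded to C1 and O5, C9 is bonded to O5, and C4 links C9 to C1. So C1-S6 drops to a single bond, and C4-C9 is drawn triple on the left and double on the right. The isopropyl group stays on C1 and the butyl chain stays on C9.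

We fix our conventions at this point: barriers are counted from the complex of the two partners; unless something else is named they are given in electronic energy, in the gas phase, at B3LYP-D3(BJ)/def2-SVP. One more convention goes up on the board: the bond orders are of Wiberg's kind, in the IAO basis.

How high is the transition state? The calculation gives a barrier in electronic energy above the complex of the two partners at B3LYP-D3(BJ)/def2-SVP in the gas phase that comes to 18.7 kcal/mol. Right beside it we write a barrier in electronic energy above the complex of the two partners at ωB97M-V/def2-TZVP//B3LYP-D3(BJ)/def2-SVP in the gas phase that comes to 25.2 kcal/mol.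

Where on the path does the transition state lie? The transition state lies at 36% of the stretch of the path in which the bonds change. Judged by how far the bond changes have come, the transition state is early. The path runs in one stage.

Now we walk along the path with our eyes on two pairs of atoms, C1 with C4 and O5 with C9. How do C1-C4 and O5-C9 stand at the next point we pick? At 51% of the stretch of the path in which the bonds change the electronic energy at B3LYP-D3(BJ)/def2-SVP in the gas phase is 14.5 kcal/mol above the complex of the two partners, with C1-C4 at 1.93 Å (bond order 0.64), O5-C9 at 2.14 Å (0.43).

We stay with the same two pairs, C1 with C4 and O5 with C9, and move on to a point at the close of the stretch. At 99% of that stretch the energy is -37.4 kcal/mol, with C1-C4 at 1.56 Å (bond order 0.99), O5-C9 at 1.46 Å (0.97). The point at 99% of that stretch is not the path's end: its energy stands 21.1 kcal/mol above the minimum at the product end of the path. For the step as a whole we have a -58.5 kcal/mol reaction energy in electronic energy between the minima at the two ends of the path at B3LYP-D3(BJ)/def2-SVP in the gas phase. Oxidised sulfur needs a larger basis than def2-SVP. This step's reaction energy is better taken from ωB97M-V/def2-TZVP, which on the same geometries gives -49.6 kcal/mol.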